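Which groups sit on or next to the atoms that can react? The reactant is `CO[CH:7]1[CH2:3][N:11]([CH3:6])[CH2:4]1`, a four-membered ring of three carbons and one nitrogen. The ring nitrogen N11 bears a methyl group, and the ring carbon opposite N11 bears a methoxy group. The two remaining ring carbons flank N11 and carry two hydrogens each. In every channel told here, only bonds to hydrogen form or break. Each channel has to be written out before any number can mean anything.

Channel 3 is `COC1C[N:11]([CH3:6])[CH2:4]1>>CO[C@@H]1C[N+:11]([CH2-:6])=[CH:4]1.[H][H]`. Here C6-H6 breaks on the methyl carbon, C4-H4 breaks on a ring carbon next to N11, and H4-H6 forms. C4-N11 rises to a double bond in the drawn product, with a formal negative charge on C6 and a formal positive charge on N11. The product side holds the ring product and a hydrogen molecule in one structure.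

Channel 1 is `COC1C[N:11]([CH3:6])C1>>COC1C[NH+:11]([CH2-:6])C1`. C6-H6 breaks and N11-H6 forms, with the formal negative charge on C6 and the formal positive charge on N11.

Channel 2 is `CO[CH:7]1C[N:11](C)C1>>CO[C-:7]1C[NH+:11](C)C1`. C7-H7 breaks at the carbon bearing the methoxy group and N11-H7 forms across the ring, with the formal negative charge on C7.

Channel 4 is `COC1[CH2:4][N:11](C)[CH2:3]1>>COC1[CH-:4][N+:11](C)=[CH:3]1.[H][H]`. C4-H4 and C3-H3 break on the two ring carbons next to N11, and H4-H3 forms. N11-C3 rises to a double bond in the drawn product, with the formal negative charge on C4. This product side too holds a hydrogen molecule beside the ring in one structure. So two channels make a bond from hydrogen to nitrogen, and two make a bond between two hydrogens.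

How high should each saddle point stand, judging from these drawings alone? The forecaster reasoned that channel 1 would have the smallest barrier of the four because its carbanion would sit right beside the positive nitrogen. It thought that channel 2 would come next because the negative charge would lie away from the positive nitrogen on a carbon whose oxygen lone pairs would repel it. The forecaster argued that forming a hydrogen molecule would demand a high transition state, and that channel 3 would lie above both shifts. It judged that channel 4 would have the largest barrier because the double bond and the carbanion would both be forced into the four-membered ring.

Energies are given in electronic energy at ωB97X-D3/def2-TZVP in the gas phase, unless something else is named, and a barrier is counted from the reactant as the data set optimised it. The energies at ωB97X-D3/def2-TZVP are those of the data set of Grambow, Pattanaik and Green; the set checked for each saddle point that the motion of the imaginary mode fits the bonds that change and reports no path followed down from any of them; bond orders, charges and any energy named at B3LYP-D3(BJ)/def2-SVP are ours, on the data set's geometries. Setting the four barriers side by side: the blind forecast that the barriers would rise in the order channel 1, channel 2, channel 3 and channel 4 does not hold: in rising order of the barrier in electronic energy at ωB97X-D3/def2-TZVP in the gas phase (above the reactant as the data set optimised it): channel 3, 75.9 kcal/mol; channel 2, 79.7 kcal/mol; channel 1, 83.2 kcal/mol, and channel 4, 83.7 kcal/mol, about the same.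

Those heights leave open what the saddle points look like. What has to be known now is how long the changing bonds are there. In channel 3 the optimised structure has H4-H6 at 0.91 Å and C6-H6 at 1.73 Å and C4-H4 at 1.67 Å at the transition state of channel 3. Channel 1 shows N11-H6 at 1.13 Å and C6-H6 at 1.41 Å at the transition state of channel 1. Channel 2 has H7 between C7 and N11, with N11-H7 at 1.20 Å and C7-H7 at 1.59 Å at the transition state of channel 2. For channel 4 the computed structure has H4-H3 at 0.86 Å and C4-H4 at 1.76 Å and C3-H3 at 1.77 Å at the transition state of channel 4.

What may be claimed about the outcome? Across the four, the calculation has a range of 7.8 kcal/mol between the smallest and the largest value of the barrier in electronic energy at ωB97X-D3/def2-TZVP in the gas phase (above the reactant as the data set optimised it) in the series. One difference between two of the barriers can be stated exactly: the barrier in electronic energy at ωB97X-D3/def2-TZVP in the gas phase (above the reactant as the data set optimised it) of channel 3 lies 3.8 kcal/mol below that of channel 2. No winner is named among these channels: the data set holds further channels from this reactant that are not told here.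

Bare lengths need a convention before they can be compared. By bond order is meant the Wiberg bond order in the IAO basis, by charge the IAO charge, at B3LYP-D3(BJ)/def2-SVP on the data set's geometries. On that footing, where does each saddle point stand between the reactant and the product? The transition state of channel 1 is central. The transition state of channel 2 is late, and the transition state of channel 3 is late. The transition state of channel 4 is late.

Do the three changing bonds of an elimination stand level with one another? H4-H6, C6-H6 and C4-H4 are about equally far along at the transition state of channel 3, and C6-H6 at the transition state of channel 3, 1.73 Å, is longer than C4-H4, 1.67 Å. The same question goes to channel 4. H4-H3, C4-H4 and C3-H3 are about equally far along at the transition state of channel 4, and C4-H4 at the transition state of channel 4, 1.76 Å, and C3-H3, 1.77 Å, are about the same.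

What remains is how much energy separates reactant from product in each channel. In rising order of the reaction energy in electronic energy at ωB97X-D3/def2-TZVP in the gas phase (between the two sides as the data set optimised them): channel 1, 60.1 kcal/mol, and channel 3, 60.5 kcal/mol, about the same; channel 2, 68.9 kcal/mol; channel 4, 77.4 kcal/mol.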